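`[CH3:7][OH:5].CC(C)OC[CH:3]=[O:4]>>[CH2:7]=[O:5].CC(C)OC[CH2:3][OH:4]`

`[CH3:7][OH:5].Fc1cccc(C[CH:3]=[O:4])c1>>[CH2:7]=[O:5].Fc1cccc(C[CH2:3][OH:4])c1`

As drawn, from left to right, either reaction is an uncatalysed transfer of two hydrogens from an alcohol to a carbonyl group.

One group separates the two structures: the substituent on the methylene carbon of the aldehyde. In the isopropoxy member, the reaction drawn first, it is an isopropoxy group, bound to that methylene through its ether oxygen. In the 3-fluorophenyl member, drawn second, it is a benzene ring bound through a ring carbon, with a fluorine meta to that carbon. Note for later: the methylene carbon carries no label and none of its bonds form or break, and it stands right next to the carbonyl carbon C3. So the changed group sits on a neighbour of a reacting atom, and on no reacting atom itself. The reacting atoms carry the same labels in both members. Methanol gives up two hydrogens: H7 from its carbon C7 and H5 from its oxygen O5. The aldehyde takes them at its carbonyl group, C3 double-bonded to O4. H7-C7 and O5-H5 break; H7-C3 and H5-O4 form. C7-O5 gains double-bond character, and C3-O4 drops to a single bond. Products: formaldehyde from the methanol, and from each aldehyde its primary alcohol, with the isopropoxy group or the 3-fluorophenyl group still on the carbon next to C3.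

No lower barrier is named where the two lie within 1.0 kcal/mol; the numbers compared are electronic energies at B3LYP-D3(BJ)/def2-SVP; both members' barriers are counted from the separated molecules; each structure is the one optimised in the gas phase, and the solvent model is laid on it by a single point.

In the gas phase, the isopropoxy member has a barrier of 19.5 kcal/mol and the 3-fluorophenyl member one of 21.0 kcal/mol: the isopropoxy member has the lower one, by 1.5 kcal/mol.

The isopropoxy member comes to a barrier of 21.0 kcal/mol in a conductor-like polarizable continuum model of toluene, the 3-fluorophenyl member to one of 22.2 kcal/mol; the gap is 1.2 kcal/mol, and the lower barrier is the isopropoxy member's.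

The change from the gas phase to the conductor-like model of toluene moves the isopropoxy member's barrier by +1.5 kcal/mol and the 3-fluorophenyl member's by +1.2 kcal/mol; the 3-fluorophenyl member's barrier less the isopropoxy member's makes a gap of +1.5 kcal/mol before the change and of +1.2 kcal/mol after, a move of 0.3 kcal/mol.

Taking the counted pairs of the class together, 250 pairs of 226 reactions, 1.4 kcal/mol is the median size of a barrier's move and 0.2 kcal/mol that of a gap's; eight of ten gaps move by 0.5 kcal/mol or less; where the gap is called in the gas phase, in 136 pairs, the order holds in the conductor-like model of toluene in 121, turns in none and is too close to call in 15; this pair is one of those counted.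

When a further pair of the class is taken up, take the gap in the gas phase as the estimate of the gap in the conductor-like model of toluene, usually to within 0.5 kcal/mol; a barrier by itself moves by 1.4 kcal/mol in the median, at least twice as far as a gap (0.2 kcal/mol); the 0.5 kcal/mol comes from the spread of the gaps' moves and holds nothing of the error of the continuum model.

Worked on this pair: a move of 0.3 kcal/mol, within the 0.5 kcal/mol that eight of ten keep; and the order stands: the lower barrier is the isopropoxy member's in the gas phase and in the conductor-like model of toluene.

How often such an estimate holds was counted on some computed cases of the class; for further cases it may hold less often.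

The gas-phase barriers are better taken from ωB97M-V/def2-TZVP, which on the same geometries gives 28.4 kcal/mol for the isopropoxy member and 29.7 kcal/mol for the 3-fluorophenyl member.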